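`O=[C:3]1[O:6][CH2:4][C@H:7]1C(F)(F)F>>O=[C:3]=[O:6].FC(F)(F)[CH:7]=[CH2:4]`

`O=[C:3]1[O:6][CH2:4][C@H:7]1c1ccccn1>>O=[C:3]=[O:6].c1ccc([CH:7]=[CH2:4])nc1`

The two reactions drawn here belong to one class: read from left to right, each is a loss of carbon dioxide from a beta-lactone ([2+2] cycloreversion to an alkene).

The same in both the trifluoromethyl member and the 2-pyridyl member: a four-membered lactone ring with a carbonyl on it. Going round the ring, C3 is the carbonyl carbon, O6 the ring oxygen, C4 a methylene, and C7 a ring carbon with one hydrogen and the varied group. C3 is bonded to both O6 and C7, and C4 closes the circuit between O6 and C7. Two bonds break in both members, C7-C3 and C4-O6, and the ring comes apart into two molecules. C7-C4 rises to a double bond, and O6-C3 rises to a double bond. The one group that differs sits directly on C7, an atom that loses a bond: a carbon with three fluorines in the trifluoromethyl member, and a pyridine ring joined through the carbon next to its nitrogen in the 2-pyridyl member. The products are carbon dioxide, built from C3, O6 and the carbonyl oxygen, in both members, and an alkene with C7 and C4 as its two carbons and C4 as the methylene end: `C=CC(F)(F)F` for the trifluoromethyl member and `C=Cc1ccccn1` for the 2-pyridyl member.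

Two barriers that lie 1.0 kcal/mol or less apart count as too close to call; both members' barriers are counted from the reactant at its lowest located minimum; the numbers compared are electronic energies in the gas phase; the energies at both levels rest on the geometries optimised at B3LYP-D3(BJ)/def2-SVP.

At B3LYP-D3(BJ)/def2-SVP, the trifluoromethyl member has a barrier of 39.9 kcal/mol and the 2-pyridyl member one of 36.6 kcal/mol; the 2-pyridyl member's is the lower by 3.3 kcal/mol.

At B3LYP-D3(BJ)/def2-TZVP the barrier is 36.9 kcal/mol for the trifluoromethyl member and 34.2 kcal/mol for the 2-pyridyl member; the gap is 2.7 kcal/mol, and the lower barrier is the 2-pyridyl member's.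

The change from B3LYP-D3(BJ)/def2-SVP to B3LYP-D3(BJ)/def2-TZVP moves the trifluoromethyl member's barrier by -3.0 kcal/mol and the 2-pyridyl member's by -2.4 kcal/mol; the gap, the 2-pyridyl member's barrier less the trifluoromethyl member's, goes from -3.3 kcal/mol to -2.7 kcal/mol: a move of 0.6 kcal/mol.

For the 196 pairs counted in this class, which 106 reactions make up, the sizes of the moves have these medians: 3.4 kcal/mol for a barrier, 0.5 kcal/mol for a gap; for eight of ten gaps the move is 1.0 kcal/mol or less; where the gap is called at B3LYP-D3(BJ)/def2-SVP, in 151 pairs, the order holds at B3LYP-D3(BJ)/def2-TZVP in 140, turns in none and is too close to call in 11; this pair is among those counted.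

With a further pair of the class in view, the gap at B3LYP-D3(BJ)/def2-SVP carries over to B3LYP-D3(BJ)/def2-TZVP as it is, within 1.0 kcal/mol in eight cases of ten; a single barrier is another matter: its median move, 3.4 kcal/mol, is at least twice the gap's, 0.5 kcal/mol; how true either level is lies outside these numbers.

Worked on this pair: a move of 0.6 kcal/mol, within the allowance of 1.0 kcal/mol; the pair's order holds: the 2-pyridyl member has the lower barrier at B3LYP-D3(BJ)/def2-SVP and at B3LYP-D3(BJ)/def2-TZVP.

How often such an estimate holds was counted on some computed cases of the class; for further cases it may hold less often.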